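`CC(C)(C)O/[CH:9]=[CH:3]/[CH2:5][B:2](C)C`

Read the drawing first. C9 carries the tert-butoxy group through its oxygen and is joined to C3 by a double bond. C3 is joined to C5, a methylene end, and C5 holds B2, which also carries two methyl groups. The reaction as drawn is `CC(C)(C)O/[CH:9]=[CH:3]/[CH2:5][B:2](C)C>>CC(C)(C)O[C@H:9]([B:2](C)C)[CH:3]=[CH2:5]`. The step drawn here, read from left to right, is a 1,3-borotropic shift of an allylboron compound. B2-C9 forms and B2-C5 breaks. On the carbon side, C3-C9 drops to a single bond and C5-C3 rises to a double bond, and the oxygen stays on C9 throughout.

What should a chemist make of that from the structures alone? The forecaster reasoned that the empty p orbital on B2 would make the shift easy. It pictured boron overlapping with C5 and C9 at once in a compact four-center arrangement. Nothing would have to ionize, so the barrier should be low. The forecaster expected the tert-butoxy group to change this only mildly. The forecaster argued that boron would keep a hold on one carbon while it engaged the other. The loss of B2-C5 and the making of B2-C9 should therefore advance together. The path should run in a single stage, and the transition state should lie midway between the two ends.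

Now the calculation. Unless something else is named, an energy here is an electronic energy at B3LYP-D3(BJ)/def2-SVP in the gas phase, and a barrier is counted from the minimum at the reactant end of the path. By bond order is meant the Wiberg bond order in the IAO basis, by charge the IAO charge. The two bonds to watch on the way up are B2-C9 and B2-C5. At 49% of the stretch of the path in which the bonds change the electronic energy at B3LYP-D3(BJ)/def2-SVP in the gas phase is 14.4 kcal/mol above the minimum at the reactant end of the path, with B2-C9 at 1.99 Å (bond order 0.39), B2-C5 at 1.69 Å (0.76).

Where does the transition state lie? The transition state lies at 65% of the stretch of the path in which the bonds change. The blind forecast that the transition state would be central does not hold: judged by how far the bond changes have come, the transition state is late. B2-C9 is further along than B2-C5 at the transition state.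

And the two boron bonds, do they change together or one after the other? The blind forecast that the two bonds would change together along the path has the numbers leaning against it: they put B2-C9 ahead of B2-C5, though not by enough on every measure for a firm call. B2-C9 is half changed at 55% of the stretch of the path in which the bonds change, and B2-C5 is half changed at 64% of that stretch.

How high is the climb? The calculation arrives at a 15.7 kcal/mol barrier in electronic energy above the minimum at the reactant end of the path at ωB97M-V/def2-TZVP//B3LYP-D3(BJ)/def2-SVP in the gas phase. The path's own profile has an 18.2 kcal/mol barrier in electronic energy above the minimum at the reactant end of the path at B3LYP-D3(BJ)/def2-SVP in the gas phase. The blind forecast of 14.0 kcal/mol for the barrier in electronic energy above the minimum at the reactant end of the path at B3LYP-D3(BJ)/def2-SVP in the gas phase lies 4.2 kcal/mol under the calculated value. As for the shape of the profile, the blind forecast that the path would run in one stage holds: the path has a single stage.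

Now back to B2-C9 and B2-C5 on the other side of the saddle point. At 75% of the stretch of the path in which the bonds change the electronic energy at B3LYP-D3(BJ)/def2-SVP in the gas phase is 16.9 kcal/mol above the minimum at the reactant end of the path, with B2-C9 at 1.66 Å (bond order 0.79), B2-C5 at 2.17 Å (0.34). At 75% of that stretch the path is not yet at its end: the energy there lies 9.8 kcal/mol above the minimum at the product end of the path. The calculation gives a reaction energy in electronic energy between the minima at the two ends of the path at B3LYP-D3(BJ)/def2-SVP in the gas phase that comes to 7.1 kcal/mol.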